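Here is your molecule: `C[C@H:1](NC(=O)CCCc1ccccc1)[C:5](=[O:2])[N:4]1[CH2:3]CC[C@H:6]1C#N` Begin at the far end of this drawing, at the phenyl ring, and walk along the carbon chain to the first carbonyl, whose nitrogen is bonded to C1. C1 carries a methyl group and is bonded to the carbonyl carbon C5, which holds O2. C5 is bonded to N4, the nitrogen of a pyrrolidine ring, where C3 is a ring methylene and C6 carries the nitrile. You asked what it costs to turn C5-N4, and that bond is the moving part. No bond forms or breaks: this is a turn about the bond from carbon to nitrogen of a tertiary amide. The side of O2 is held by C3 at the start and by C6 at the end.

The forecaster read the start form as crowded, with C6 and its nitrile beside C1, and judged it probably a little higher in energy than the end form. Turning the bond, the forecaster reasoned, would break the donation of the nitrogen lone pair into the carbonyl, leaving N4 pyramidal at the saddle point and C5-N4 stretched toward a true single bond. A plain dialkyl amide in the gas phase served as the yardstick, with the pyrrolidine ring keeping the donation strong. Several things seemed to pull the barrier below that yardstick: the electron-withdrawing nitrile made N4 a poorer donor, twisting relieved the strain between C1 and C6, and the neighbouring amide hydrogen could lean toward the lone pair on N4 at the saddle point. A possible internal hydrogen bond in the start form, partly lost on turning, pushed the other way, but the forecaster counted it as the weaker effect. The forecaster settled on a barrier a little below that of a plain amide and a saddle axis at the length of a single bond.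

Now for the calculation itself. Energies and structures were produced by a neural network potential named OrbMol v2. Follow the motion first. The torsion angle O2-C5-N4-C3 runs from about -5° through 56° at the saddle to about 170°. At the transition state the torsion O2-C5-N4-C6 comes to -67°; it is about 180° at the start and about 5° at the end. C5-N4 is 1.36 Å at the start, 1.44 Å at the saddle and 1.36 Å at the end. The guess for the axis at the saddle point, 1.45 Å, came out 0.01 Å too long. Now look at the nitrogen. The total of the bond angles around N4 is 360° at the start, about 335° at the transition state and 359° at the end. At the transition state both groups on N4 lean toward O2, one on each face of the carbonyl plane. The zero is the starting form, in gas-phase electronic energy, save where noted. The answer to your question is a climb of 17.0 kcal/mol in electronic energy to the saddle point, alongside a free energy barrier of 16.5 kcal/mol at 298 K (Grimme's treatment of low modes). The barrier is that of a single starting conformer. The forecast of 15.0 kcal/mol for the barrier in electronic energy proved 2.0 kcal/mol too low. Now compare the two ends. The end lies at -0.8 kcal/mol in electronic energy against the start, which counts as level. The free energy of the step at 298 K comes to -1.0 kcal/mol. The potential was trained to match ωB97M-V in def2-TZVPD. C5-O2 runs from 1.22 Å at the start to 1.20 Å at the transition state and to 1.22 Å at the end. At the saddle point C5-C1 measures 1.51 Å; it is 1.52 Å at the start and 1.52 Å at the end. Only one of the two paths over the top was computed.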